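`COC[C:4]1=[CH:2][C:6](=O)[C@@H:5]1[Si](C)(C)C>>COC/[C:4]([CH:2]=[C:6]=O)=[CH:5]\[Si](C)(C)C`

`C[Si](C)(C)[C@@H:5]1[C:6](=O)[CH:2]=[C:4]1c1ccncc1>>C[Si](C)(C)/[CH:5]=[C:4](\c1ccncc1)[CH:2]=[C:6]=O`

Taken from left to right as drawn, the one reaction is an electrocyclic ring opening of a cyclobutenone to a vinylketene and so is the other.

The single change between the two structures is the group on C4: the methoxymethyl member carries a methoxymethyl group there, and the 4-pyridyl member a 4-pyridyl group. On the left-hand side of each reaction stands a four-membered ring of C2, C4, C5 and C6, with the carbonyl oxygen on C6 and the trimethylsilyl group on C5, the stereocentre of the ring. On the right-hand side stands an open chain: C6 is the central carbon of a ketene, bonded to the oxygen and to C2, and C5 is the vinyl end of the chain, still bearing the trimethylsilyl group. In both reactions C6-C5 breaks, and C2-C4 drops to a single bond. C6-C2 rises to a double bond, and C4-C5 rises to a double bond. In each member the changed group stands on C4, an atom whose bonds change, on the left-hand side and on the right-hand side. In the methoxymethyl member a methylene carbon is bonded to C4, and the methoxy oxygen is bonded to that methylene carbon. In the 4-pyridyl member a carbon of the six-membered pyridine ring is bonded to C4, and the pyridine nitrogen stands opposite that carbon in the ring.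

Reaction energies are ranked with their signs, the more negative being the lower, and not ranked at 1.0 kcal/mol or less apart; the four numbers rest on the structures optimised at B3LYP-D3(BJ)/def2-SVP; one definition serves both members: right-hand side less left-hand side, taken between the reactant and the product, each at its lowest located minimum; the four reaction energies are electronic energies, computed for the gas phase. Taken at B3LYP-D3(BJ)/def2-SVP, the reaction energy is -3.8 kcal/mol in the methoxymethyl member's case and 0.4 kcal/mol in the 4-pyridyl member's: the methoxymethyl member is lower in reaction energy by 4.2 kcal/mol. For the reaction energy at ωB97M-V/def2-TZVP the calculation returns -2.2 kcal/mol for the methoxymethyl member and 1.2 kcal/mol for the 4-pyridyl member; the methoxymethyl member's reaction energy is the lower of the two, by 3.4 kcal/mol. On paper, the 4-pyridyl member's reaction forwards and the methoxymethyl member's backwards add up to an exchange, whose energy is the 4-pyridyl member's reaction energy less the methoxymethyl member's. As the level changes, the methoxymethyl member's reaction energy shifts by +1.6 kcal/mol, the 4-pyridyl member's by +0.8 kcal/mol; the difference was +4.2 kcal/mol and becomes +3.4 kcal/mol: a change of 0.8 kcal/mol. For this class the count runs over 350 pairs, which draw on 307 reactions: signs aside, the median is 2.2 kcal/mol for a reaction energy's shift and 0.8 kcal/mol for a difference's change, and 1.4 kcal/mol bounds the change in eight pairs out of ten; a lower member can be named at B3LYP-D3(BJ)/def2-SVP in 259 pairs: at ωB97M-V/def2-TZVP the same member is lower in 214, the other in none, and the call is too close in 45; that count includes this pair. Looking ahead to the next pair of this class, take the difference at ωB97M-V/def2-TZVP to be its value at B3LYP-D3(BJ)/def2-SVP: within 1.4 kcal/mol of that value eight times out of ten; in 214 of the 259 ranked pairs the lower member stays the same; for a single reaction energy the median shift is 2.2 kcal/mol, two times the difference's 0.8 kcal/mol or more; the counts compare one setting with the other and give no verdict on either level. For this pair the rule is off by 0.8 kcal/mol, a miss within the 1.4 kcal/mol that covers eight pairs in ten; the ranking is the same both times: the methoxymethyl member lies lower at B3LYP-D3(BJ)/def2-SVP and at ωB97M-V/def2-TZVP.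

How often such an estimate holds was counted on some computed cases of the class; for further cases it may hold less often.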